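Here is today's case on the board: `C/[N:3]=[N+:2](\C)[N-:1]C(=O)C(F)(F)F.C[C:4]#[CH:9]>>C[N:3]1[N:2](C)[N:1](C(=O)C(F)(F)F)[C:4](C)=[CH:9]1`. Start with what sits on each reacting atom. N3 carries a methyl group and a double bond to N2. N2 carries a second methyl group and the formal plus charge. N1 carries the formal minus charge and a trifluoroacetyl group, whose carbonyl carbon is bonded to N1 and to a trifluoromethyl group. Now look at the partner, propyne. C4 carries a methyl group, C9 carries a hydrogen, and a triple bond joins the two.

Which atoms can meet? The chain of three nitrogens offers you its two ends, N1 and N3, and the alkyne offers C4 and C9. Which end goes to which carbon? Read it off the product as drawn: N3 is bonded to C9, the carbon with the hydrogen, and N1 is bonded to C4, the carbon with the methyl group. So two new bonds form in the same step, N3-C9 and N1-C4. N3-N2 drops to a single bond, and C4-C9 drops to a double bond.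

What do you have at the end? The product is a five-membered ring of N1, N2, N3, C4 and C9, with three nitrogens from one partner and two carbons from the other. Its one ring double bond joins C4 and C9, and it bears no formal charges as drawn. What is bonded to N1 there? You find N2, C4 and the carbonyl carbon. N2 and N3 each keep their methyl group. The carbonyl oxygen and the three fluorines take no part in the bond changes of this step. Between the two ends of the path lies the saddle point, where the reacting atoms form a ring of five atoms.

How high is the pass to that saddle point? Energies are electronic, at B3LYP-D3(BJ)/def2-SVP; the barrier is counted from the complex of the two partners; each number in a solvent rests on single points at the gas-phase geometries and is set against the gas phase; 0.5 kcal/mol or less counts as about the same. The calculation gives this step a barrier of 13.6 kcal/mol in the gas phase. In acetonitrile the conductor-like model raises the barrier by 1.7 kcal/mol and SMD raises it by 1.7 kcal/mol. In toluene the conductor-like model raises the barrier by 0.9 kcal/mol and SMD raises it by 0.4 kcal/mol: the second counts as about the same as in the gas phase. In the conductor-like model the barrier comes out 0.8 kcal/mol higher in acetonitrile than in toluene. By charge is meant the IAO charge. The labelled atoms are N1, N2 and N3 of the nitrogen chain and C4 and C9 of the alkyne, and at them N3-C9 and N1-C4 form, N3-N2 drops to a single bond and C4-C9 drops to a double bond. The labelled atoms bear 0.28 e less charge, whatever its sign, at the transition state than at the reactant end of the path. Of every 100 steps computed alike whose labelled atoms bear over 0.10 e less charge, signs aside, at the transition state, acetonitrile in the conductor-like model lowers the barrier in 31, leaves it about the same in 35 and raises it in 34: this step is one of the 34 with the higher barrier; in SMD acetonitrile raises this step's barrier.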